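In `C[C:3](=[CH2:7])[CH-:2][N+:9](c1ccccc1Cl)=[CH2:6]>>C[C:3]1=[CH:2][N:9](c2ccccc2Cl)[CH2:6][CH2:7]1`, C6-C7 has to be made and no bond has to be broken outright. As drawn, from left to right, this step is a 1,5-electrocyclisation of a C-vinyl azomethine ylide. On the left stands the ylide `[CH2:7]=[C:3](C)[CH-:2][N+:9](=[CH2:6])c1ccccc1Cl`. Along its backbone, the methylene end C7 is double-bonded to C3, C3 is single-bonded to C2, C2 is single-bonded to N9, and N9 is double-bonded to the methylene end C6. N9 carries the formal positive charge, and C2, which has one hydrogen, carries the formal negative charge. C3 bears a methyl group, and N9 bears a phenyl ring with a chlorine on the carbon next to the one attached to nitrogen. On the right stands `C[C:3]1=[CH:2][N:9](c2ccccc2Cl)[CH2:6][CH2:7]1`, a neutral five-membered ring of one nitrogen and four carbons. The new bond C6-C7 links the two methylene ends, each with two hydrogens. N9-C6 drops to a single bond. C3-C7 drops to a single bond as well. C2-C3 rises to a double bond, the one double bond of the new ring. Neither formal charge remains on the product side, where N9 has three single bonds. The geometries come from B3LYP-D3(BJ)/def2-SVP and stay the same at both levels; all energies are electronic energies in the gas phase; by reaction energy is meant the difference between the reactant and the product, each at its lowest located minimum. At B3LYP-D3(BJ)/def2-SVP this step's reaction energy is -44.4 kcal/mol; at ωB97M-V/def2-TZVP it is -48.4 kcal/mol: the reaction energy shifts by -4.0 kcal/mol. Within the class, over 124 counted steps, the shift has its median at -6.4 kcal/mol; -8.1 kcal/mol to -3.9 kcal/mol holds eight of ten; this step, one of those counted, lies inside that span. Given a further step of the class, its reaction energy at B3LYP-D3(BJ)/def2-SVP less 6.4 kcal/mol stands for the one at ωB97M-V/def2-TZVP, with a margin of 2.5 kcal/mol, as far as that span reaches from the median; that margin is on the change of level alone. For this step the rule yields -44.4 kcal/mol less 6.4 kcal/mol, that is -50.8 kcal/mol, where ωB97M-V/def2-TZVP gives -48.4 kcal/mol; the difference, 2.4 kcal/mol, is inside the margin.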